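At the reactant end of the path two separate molecules lie side by side, `CC(=O)[N-:4][N+:6](C)=[CH2:5]` and `CC(=O)O[CH:1]=[CH2:7]`, and every bond is still as drawn. In the first molecule the methylene carbon C5 is doubly bonded to N6, which carries a methyl group and a formal positive charge. N6 is singly bonded to N4, which carries the formal negative charge and an acetyl group. In the second molecule C1 and C7 make up the vinyl group of an acetate ester: C1 bears the ester oxygen, and C7 is the unsubstituted methylene end. The product is `CC(=O)O[C@H:1]1[CH2:5][N:6](C)[N:4](C(C)=O)[CH2:7]1`, a saturated ring of five atoms in which the formal charges are gone. Reading the ring round gives the bonds that change. C5-C1 forms and N4-C7 forms, so the methylene carbon of the first molecule ends up next to the carbon that bears the acetoxy group, while the acylated nitrogen ends up next to the former vinyl methylene. C5-N6 drops to a single bond, and C1-C7 drops to a single bond as well. The bond between N4 and N6 is drawn single on both sides. The shape of the transition state in the calculation is endo.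

Three questions are open. How many stages does the path have? Where on it does the transition state lie? How high is the barrier? Two conventions are needed on the way. For the energies, the level is B3LYP-D3(BJ)/def2-SVP in the gas phase and the energies are given in electronic energy, unless something else is named; a barrier is counted from the complex of the two partners. For the bonds, by bond order is meant the Wiberg bond order in the IAO basis. On the count of stages, the path has a single stage.

The things to look at near the start of the stretch are the two gaps that must close, from C5 to C1 and from N4 to C7, and the energy that goes with them. The calculation finds that at 2% of the stretch of the path in which the bonds change the electronic energy at B3LYP-D3(BJ)/def2-SVP in the gas phase is 5.4 kcal/mol above the complex of the two partners, with C5-C1 at 2.70 Å (bond order 0.06), N4-C7 at 2.71 Å (0.05).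

The next thing to look for is the top of the profile. In the computed path the transition state comes at 44% of the stretch of the path in which the bonds change, and judged by how far the bond changes have come, the transition state is early. How far along the stretch does each new bond reach the middle of its change? For the carbon-carbon bond, C5-C1 reaches half of its change at 48% of the stretch of the path in which the bonds change. For the nitrogen-carbon bond, N4-C7 reaches half of its change at 60% of that stretch.

Beyond both of these marks, the same two distances and their bond orders are read again, now with the energy on the product side of the top. There, at 76% of the stretch of the path in which the bonds change the electronic energy at B3LYP-D3(BJ)/def2-SVP in the gas phase is 2.6 kcal/mol below the complex of the two partners, with C5-C1 at 1.65 Å (bond order 0.88), N4-C7 at 2.01 Å (0.65).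

What remains is the height of the top itself. The path's own profile yields a 14.3 kcal/mol barrier in electronic energy above the complex of the two partners at B3LYP-D3(BJ)/def2-SVP in the gas phase. A single-point energy on the same geometries leads to a 17.0 kcal/mol barrier in electronic energy above the complex of the two partners at ωB97M-V/def2-TZVP//B3LYP-D3(BJ)/def2-SVP in the gas phase.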